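`C1CC1C1([S@@H+:2][SiH2-:5])CC1>>C1CC1C1([S:2][SiH3:5])CC1`

`CC(C)(C)C1([S@@H+:2][SiH2-:5])CC1>>CC(C)(C)C1([S:2][SiH3:5])CC1`

Read from left to right, both reactions drawn here are of one class: each is a shift of a hydrogen from sulfur to silicon in the Lewis adduct of a silylene with a single thiol molecule, the second half of the insertion into the S-H bond, computed in the gas phase.

One group is swapped between the two structures: a cyclopropyl ring in the cyclopropyl member, a tert-butyl group in the tert-butyl member. Everything else is drawn the same. Each reactant is built on a cyclopropane ring, and one carbon of that ring bears both the swapped group and S2. S2 has a formal positive charge and is bonded to H2 and Si5. Si5 has a formal negative charge and bears two further hydrogens. The step is the same in both members: S2-H2 breaks and Si5-H2 forms. The swapped group sits on neither of these reacting atoms; it is attached to the ring carbon next to S2, the atom whose bond to H2 breaks. Both products are uncharged sulfides, with S2 linking the ring carbon to Si5, which bears three hydrogens.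

The geometries come from B3LYP-D3(BJ)/def2-SVP for both levels; gaps of 1.0 kcal/mol or less are left uncalled; electronic energy and the gas phase apply to every barrier here; the two barriers have the same kind of zero: the reactant at its lowest located minimum. At B3LYP-D3(BJ)/def2-SVP, the cyclopropyl member has a barrier of 16.1 kcal/mol and the tert-butyl member one of 17.5 kcal/mol; the gap is 1.4 kcal/mol, and the lower barrier is the cyclopropyl member's. For the cyclopropyl member the barrier at ωB97M-V/def2-TZVP is 20.5 kcal/mol, for the tert-butyl member it is 21.8 kcal/mol; between the two lies a gap of 1.3 kcal/mol, the cyclopropyl member being the lower. Set against B3LYP-D3(BJ)/def2-SVP, ωB97M-V/def2-TZVP moves the cyclopropyl member's barrier by +4.4 kcal/mol and the tert-butyl member's by +4.3 kcal/mol; with its sign, as the tert-butyl member's barrier less the cyclopropyl member's, the gap reads +1.4 kcal/mol and then +1.3 kcal/mol: a move of 0.1 kcal/mol. Across 123 counted pairs of 117 reactions in this class, the same change of level moves a barrier by 3.8 kcal/mol in the median and a pair's gap by 0.5 kcal/mol, sizes without sign; eight of ten gaps move by 0.9 kcal/mol or less; of the 50 pairs with a called gap at B3LYP-D3(BJ)/def2-SVP the order is the same at ωB97M-V/def2-TZVP for 42, the other way round for none and too close to call for 8; this pair is one of those counted. Where a further pair of the class comes in, the gap at B3LYP-D3(BJ)/def2-SVP stands for the gap at ωB97M-V/def2-TZVP, give or take 0.9 kcal/mol in eight cases of ten; the barriers themselves move at least twice as far: 3.8 kcal/mol in the median against 0.5 kcal/mol; how true either level is lies outside these numbers. For this pair the gap's move is 0.1 kcal/mol: within the 0.9 kcal/mol that covers eight cases of ten; the pair's order holds: the cyclopropyl member has the lower barrier at B3LYP-D3(BJ)/def2-SVP and at ωB97M-V/def2-TZVP.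

How often such an estimate holds was counted on some computed cases of the class; for further cases it may hold less often.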